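`COc1ccc([C@H:6]2[CH:4]=[CH:2][CH2:9][CH:3]=[CH:11]2)cc1`

A para-methoxyphenyl group sits on C6 of the reactant `COc1ccc([C@H:6]2[CH:4]=[CH:2][CH2:9][CH:3]=[CH:11]2)cc1`, a six-membered carbon ring whose atoms run C6, C4, C2, C9, C3, C11. The products are `COc1ccc(-[c:6]2[cH:4][cH:2][cH:9][cH:3][cH:11]2)cc1` and `[H][H]`. As drawn, from left to right, this step is a loss of dihydrogen from a cyclohexa-1,4-diene to an arene. The reactant's ring holds two double bonds, C4-C2 and C3-C11, and two saturated carbons, C6 and C9, which stand opposite each other with a double bond on either path between them. C6 carries H6 beside the aryl group, and its ring neighbours are C4 and C11. C9 carries H9 and one further hydrogen, and its ring neighbours are C2 and C3. Two molecules stand on the product side. One is para-methoxybiphenyl, in which the former diene ring is a benzene ring joined through C6 to the methoxy-bearing ring; C9 there carries one hydrogen, and C6 carries none. The other is dihydrogen, made up of H6 and H9. The one new bond is H6-H9, and the two bonds gone are H6-C6 and C9-H9. A reaction energy is the difference between the separate, relaxed molecules of the two sides; electronic energies in the gas phase are used throughout; one set of geometries, optimised at B3LYP-D3(BJ)/def2-SVP, serves both levels. This step's reaction energy is -5.6 kcal/mol at B3LYP-D3(BJ)/def2-SVP and -7.4 kcal/mol at B3LYP-D3(BJ)/def2-TZVP: the reaction energy shifts by -1.8 kcal/mol. For this class (117 counted steps), the shift has a median of -1.9 kcal/mol, eight of ten from -2.1 kcal/mol to -1.6 kcal/mol; this step is among those counted and lies inside that span. With a further step of this class in hand, its reaction energy at B3LYP-D3(BJ)/def2-SVP less 1.9 kcal/mol stands for the one at B3LYP-D3(BJ)/def2-TZVP, with a margin of 0.3 kcal/mol, that span's farthest reach from its median; such a margin covers the move from one level to the other and says nothing of the error left at the second. This step by the rule: -5.6 kcal/mol less 1.9 kcal/mol comes to -7.5 kcal/mol; at B3LYP-D3(BJ)/def2-TZVP the calculation gives -7.4 kcal/mol, a gap of 0.1 kcal/mol, inside the margin.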